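`Br[C:9]#[N+:3][O-:5].CC[C:4](C=O)=[CH2:7]>>CC[C@@:4]1(C=O)[O:5][N:3]=[C:9](Br)[CH2:7]1`

`N#C[C:9]#[N+:3][O-:5].CC[C:4](C=O)=[CH2:7]>>CC[C@:4]1(C=O)[O:5][N:3]=[C:9](C#N)[CH2:7]1`

Each of the two reactions drawn here, read from left to right, is a 1,3-dipolar cycloaddition of a nitrile oxide to an alkene.

One group separates the two reactions: the bromo member carries a bromine atom on C9, and the cyano member carries a cyano group on that atom. C9 is the carbon end of a nitrile oxide, a chain in which C9 is triple-bonded to N3, N3 bears a formal positive charge, and O5, singly bonded to N3, bears a formal negative charge. The other molecule is the same in both members, an aldehyde that is also an alkene: its methylene carbon C7 is double-bonded to C4, and C4 bears a formyl group and an ethyl group. Two bonds form: C9-C7 joins the carbon end of the nitrile oxide to the methylene carbon, and O5-C4 joins its oxygen end to the substituted alkene carbon. C7-C4 drops to a single bond, C9-N3 drops to a double bond, and no bond breaks outright. The changed group stands directly on a reacting atom, one that acquires a new bond. The products are isoxazolines, five-membered rings of O5, N3, C9, C7 and C4, with the bromine atom or the cyano group on C9 and the formyl and ethyl groups on C4.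

For either member a barrier is the height above the separated molecules; each structure is the one optimised at B3LYP-D3(BJ)/def2-SVP, whatever the level of its energy; which barrier is the lower is said only for gaps over 1.0 kcal/mol; every barrier below is an electronic energy in the gas phase. The bromo member comes to a barrier of 4.2 kcal/mol at B3LYP-D3(BJ)/def2-SVP, the cyano member to one of 8.8 kcal/mol; between the two lies a gap of 4.6 kcal/mol, the bromo member being the lower. At ωB97M-V/def2-TZVP, the bromo member has a barrier of 9.5 kcal/mol and the cyano member one of 12.5 kcal/mol: the two lie 3.0 kcal/mol apart, and the bromo member has the lower barrier. The change from B3LYP-D3(BJ)/def2-SVP to ωB97M-V/def2-TZVP moves the bromo member's barrier by +5.3 kcal/mol and the cyano member's by +3.7 kcal/mol; the gap, the cyano member's barrier less the bromo member's, goes from +4.6 kcal/mol to +3.0 kcal/mol: a move of 1.6 kcal/mol. Taking the counted pairs of the class together, 781 pairs of 884 reactions, the same change of level moves a barrier by 4.8 kcal/mol in the median and a pair's gap by 0.3 kcal/mol, sizes without sign; eight of ten gaps move by 0.6 kcal/mol or less; of the 445 pairs whose gap is called at B3LYP-D3(BJ)/def2-SVP, the order at ωB97M-V/def2-TZVP is the same in 409, the reverse in none and too close to call in 36; the count takes in this pair too. For a further pair of this class, the gap at ωB97M-V/def2-TZVP is usually found within 0.6 kcal/mol of the gap at B3LYP-D3(BJ)/def2-SVP; the barriers themselves move at least twice as far: 4.8 kcal/mol in the median against 0.3 kcal/mol; none of these numbers says how accurate either level is. The gap of this pair moves by 1.6 kcal/mol, which lies beyond the 0.6 kcal/mol that covers eight cases of ten; the bromo member has the lower barrier at B3LYP-D3(BJ)/def2-SVP and at ωB97M-V/def2-TZVP alike: the order holds.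

How often such an estimate holds was counted on some computed cases of the class; for further cases it may hold less often.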